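The question is which bonds change in the step `N#Cc1cccc([C:1]2=[C:4](C(F)(F)F)[CH2:8][N:3]=[N:6][CH2:9]2)c1>>N#Cc1cccc([C:1]([C:4](C(F)(F)F)=[CH2:8])=[CH2:9])c1.[N:3]#[N:6]`, and how high its barrier is. On C4 of the reactant `N#Cc1cccc([C:1]2=[C:4](C(F)(F)F)[CH2:8][N:3]=[N:6][CH2:9]2)c1` sits a trifluoromethyl group. On C1, the ring carbon next to C4, sits a benzene ring with a cyano group meta to C1. C8 stands next to C4 and C9 next to C1, and both are methylene carbons with two hydrogens each. C8 is bonded to N3, C9 to N6, and N3 to N6, and neither nitrogen bears a further group. The molecule is a six-membered ring of four carbons and two nitrogens. As drawn, from left to right, this step is a retro-Diels-Alder loss of dinitrogen from a 3,6-dihydropyridazine to a diene. The ring as drawn holds two double bonds, C4-C1 and N6-N3, and the single bonds C8-N3 and C9-N6 link the nitrogen pair to the two methylene carbons. One molecule gives two in this step. C8-N3 breaks and C9-N6 breaks, which opens the ring at both ends of the nitrogen pair. N6-N3 rises to a triple bond, and the nitrogen pair leaves as dinitrogen, `N#N`. C8-C4 rises to a double bond, C1-C9 rises to a double bond, and C4-C1 drops to a single bond. The diene `[CH2:9]=[C:1]([C:4](=[CH2:8])C(F)(F)F)c1cccc(C#N)c1` is an open chain of four carbons with C8 and C9 as its methylene ends; C4 bears the trifluoromethyl group and C1 the benzene ring with its cyano group, and these two carbons are joined by the single bond. Every hydrogen stays on its carbon, and none of the bonds that change lies in the trifluoromethyl group, the cyano group or the benzene ring. On geometries from B3LYP-D3(BJ)/def2-SVP throughout: electronic energies in the gas phase, with barriers from the reactant at its lowest located minimum. At B3LYP-D3(BJ)/def2-SVP this step's barrier is 10.3 kcal/mol, at ωB97M-V/def2-TZVP 12.5 kcal/mol: a move by +2.2 kcal/mol. For that change the class's median is +3.3 kcal/mol over 326 steps computed alike; eight of ten lie between +2.5 kcal/mol and +4.4 kcal/mol; this step lies under the lower end of that span. For a next step of this class computed alike: add the class's median to the barrier at B3LYP-D3(BJ)/def2-SVP and allow for 1.1 kcal/mol: so near the sum came to the barrier at ωB97M-V/def2-TZVP in eight of ten or more of these steps. On this step itself 10.3 kcal/mol with the median added gives 13.6 kcal/mol, 1.1 kcal/mol from the 12.5 kcal/mol at ωB97M-V/def2-TZVP: within that allowance.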